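The bonds to make and break are read off `COC[B@@H-:1](C)[N+:6](C)=[CH2:2]>>COC[B:1](C)[N:6](C)[CH3:2]`: H1-C2 forms and B1-H1 breaks. As drawn, from left to right, this step is a hydride shift from boron to carbon in the Lewis adduct of a borane and an imine. The step starts from the Lewis adduct of the borane and the imine, and the B-N bond stays; the saddle point and the path are computed here for that adduct alone, in the gas phase. The reactant is a single molecule with two formal charges, minus on B1 and plus on N6. B1 is drawn as a stereocentre with four neighbours: H1, N6, a methyl group and a methoxymethyl group joined through its methylene carbon. N6 also bears a methyl group, and its double bond goes to C2, a methylene end with two hydrogens. In the product C2-N6 drops to a single bond, and C2 is a methyl group holding the former H1. N6 is neutral and bears two methyl groups and B1, while B1 is neutral with three neighbours and no hydrogen. Counted from the reactant at its lowest located minimum: electronic energies, gas phase, geometries from B3LYP-D3(BJ)/def2-SVP throughout. -0.3 kcal/mol: by so much this step's barrier moves from M06-2X/def2-TZVP, 30.7 kcal/mol, to ωB97M-V/def2-TZVP, 30.4 kcal/mol. Computed alike, 108 steps of its class show a median move of -0.5 kcal/mol; the middle eight tenths reach from -0.9 kcal/mol to +0.3 kcal/mol: this step lies inside that span. The class's median move, -0.5 kcal/mol, is slight, and the allowance is what counts; the class's median added to the barrier at M06-2X/def2-TZVP estimates the barrier at ωB97M-V/def2-TZVP for a next step computed alike, 0.8 kcal/mol being the allowance: eight of ten or more of the counted steps lay inside. Taken as it is, this step's barrier at M06-2X/def2-TZVP misses the one at ωB97M-V/def2-TZVP by 0.3 kcal/mol; with the median added the sum reads 30.2 kcal/mol and misses by 0.2 kcal/mol: within the allowance. This step is one of the 108 steps counted.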